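The forecaster pictured a ring of atoms the moment the structures went up on the board. Here is what went up: `COC(=O)c1ccc([CH2:6][CH2:7][O:9][CH:5]=[O:4])cc1>>COC(=O)c1ccc([CH:6]=[CH2:7])cc1.[O:9]=[CH:5][OH:4]`. As drawn, from left to right, this step is an ester pyrolysis (syn elimination of an acid from a carboxylic or carbonic ester).

Let us read the left side slowly before we say anything else. A benzene ring carries a methyl ester group, and para to that group stands a two-carbon chain. C6 is the ring-bound carbon of the chain, and it holds H6. C7 is the end of the chain, and it holds O9. O9 is joined to the formyl carbon C5, and C5 holds O4 by a double bond. On the right side we find a vinyl group on the same ring, and beside it a separate molecule, `[O:9]=[CH:5][OH:4]`. H6-O4 forms, H6-C6 breaks and C7-O9 breaks. As drawn, C6-C7 rises to a double bond, O9-C5 rises to a double bond and C5-O4 drops to a single bond. If we walk from H6 through C6, C7, O9, C5 and O4 and back to H6, we have gone round six atoms.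

Now we retell the reasoning of somebody who saw only these structures. The forecaster pictured one pericyclic-like motion through that ring. The forecaster argued that a carbon-hydrogen bond and a carbon-oxygen bond must both be paid for, and that the new carbon-carbon pi bond and oxygen-hydrogen bond would repay only part of that cost. The forecaster expected the aryl ring to ease the departure of H6 from its benzylic carbon. The forecaster judged that the para ester group should take up negative character at C6 and bring the barrier down somewhat. It reasoned that the small formate group should offer a ready carbonyl oxygen. The forecaster guessed one figure for the barrier from this balance. The forecaster expected H6 to sit roughly midway between C6 and O4, with a length guessed for each of its two bonds. It expected C7-O9 to be well broken at the saddle point, and it judged the transition state central overall.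

We can now turn to the height of the climb: what follows is electronic energy at ωB97M-V/def2-TZVP on geometries from B3LYP-D3(BJ)/def2-SVP in the gas phase wherever nothing else is named, with each barrier counted from the reactant at its lowest located minimum. The calculation gives a barrier of 49.8 kcal/mol in electronic energy above the reactant at its lowest located minimum at ωB97M-V/def2-TZVP//B3LYP-D3(BJ)/def2-SVP in the gas phase. The blind forecast of 45.0 kcal/mol for the barrier in electronic energy above the reactant at its lowest located minimum at ωB97M-V/def2-TZVP//B3LYP-D3(BJ)/def2-SVP in the gas phase was 4.8 kcal/mol too low. Beside the climb stands a reaction energy in electronic energy between the separate, relaxed molecules of the two sides at ωB97M-V/def2-TZVP//B3LYP-D3(BJ)/def2-SVP in the gas phase that comes to 16.2 kcal/mol.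

Next we look at H6 and its two partners. The path opens with H6-C6 at 1.10 Å at the reactant end of the path and reaches H6-C6 at 1.37 Å at the transition state. The forecast of 1.35 Å for H6-C6 was 0.02 Å too short, which counts as a hit. On the receiving side, the saddle point has H6-O4 at 1.25 Å, and the path ends with H6-O4 at 0.98 Å at the product end of the path. The blind forecast of 1.25 Å for H6-O4 at the transition state was exactly right, which counts as a hit. For C7-O9, the path runs from C7-O9 at 1.44 Å at the reactant end of the path to C7-O9 at 1.90 Å at the transition state.

Lengths alone leave us short of a common scale, and we need one now: by bond order is meant the Wiberg bond order in the IAO basis, by charge the IAO charge, at B3LYP-D3(BJ)/def2-SVP. The saddle point carries an H6-O4 bond order of 0.41 at the transition state, an H6-C6 bond order of 0.40 and a C7-O9 bond order of 0.44. The bond order of H6-C6 at the transition state, 0.40, and that of C7-O9, 0.44, are about the same. The remaining ring bonds carry a C6-C7 bond order of 1.31 at the transition state, an O9-C5 bond order of 1.48 and a C5-O4 bond order of 1.45.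

Two atoms of the ring are worth a glance for their charges. On the migrating atom we have a charge of 0.15 e on H6 at the reactant end of the path beside a charge of 0.29 e on H6 at the transition state. On the ester oxygen we have a charge of -0.34 e on O9 at the reactant end of the path beside a charge of -0.42 e on O9 at the transition state.

How far has each bond come? H6-O4 stands at 52% of its change in bond order, and H6-C6 stands at 58% of its change in bond order. C7-O9 stands at 52% of its change in bond order. C7-O9 and H6-O4 are about equally far along at the transition state.

We step back now and look at the saddle point as a whole. The path runs in one stage. The board also gets a synchronicity of 0.96 at the transition state. On average the three forming and breaking bonds stand at 54% of their change in bond order at the transition state. The blind forecast that the transition state would be central holds: the saddle point is central.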